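Look at `c1cc(/[CH:6]=[CH:5]\[CH2:9][O:8][CH:4]=[CH2:3])ccn1` as it is drawn. C6 carries the pyridine ring, attached at the ring carbon opposite the nitrogen, and is doubly bonded to C5. C5 is joined to the methylene C9, and C9 hangs on the ether oxygen O8. On the other side of O8 sits a vinyl group, C4 and its terminal methylene C3. What has to happen to reach `c1cc([C@H:6]([CH2:3][CH:4]=[O:8])[CH:5]=[CH2:9])ccn1`? C3-C6 forms and O8-C9 breaks. Around them the drawn double bonds move over: C4-O8 rises to a double bond, which gives the aldehyde, and C9-C5 rises to a double bond, which gives the terminal vinyl group. C3-C4 drops to a single bond, and C5-C6 drops to a single bond. C6, still bearing the pyridine ring, is now a stereocentre.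

What does the saddle point look like? There the reacting atoms form a ring of six atoms, in a boat shape. The saddle point and the minima on both sides were optimised at B3LYP-D3(BJ)/def2-SVP, and each other level is a single point on those geometries.

You now have two questions. How high is the barrier? And by how much does the number differ once you name another level? Before any energy, the convention: energies are given in electronic energy at B3LYP-D3(BJ)/def2-SVP in the gas phase, unless something else is named, and a barrier is counted from the reactant at its lowest located minimum.

Take the shifts ahead of the barriers, one level after the other. For the second level, the calculation finds that going from B3LYP-D3(BJ)/def2-SVP to PBE0-D3(BJ)/def2-SVP//B3LYP-D3(BJ)/def2-SVP, in electronic energy in the gas phase, raises the barrier, counted from the reactant at its lowest located minimum, by 3.7 kcal/mol. For the third level, going from B3LYP-D3(BJ)/def2-SVP to ωB97X-D/def2-TZVP//B3LYP-D3(BJ)/def2-SVP, in electronic energy in the gas phase, raises the barrier, counted from the reactant at its lowest located minimum, by 6.4 kcal/mol.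

And the barriers themselves, in the same order of levels? In the computed values, with the saddle point and the minima on both sides kept as optimised at B3LYP-D3(BJ)/def2-SVP, the barrier in electronic energy above the reactant at its lowest located minimum in the gas phase comes to 33.9 kcal/mol at B3LYP-D3(BJ)/def2-SVP, 37.6 kcal/mol at PBE0-D3(BJ)/def2-SVP and 40.4 kcal/mol at ωB97X-D/def2-TZVP.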